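Each of the three carbons at the reacting centre carries nitrogen in `N/[C:4](=N/O)[CH:3](N)[C-:5]=[NH2+:1]>>N[C:4](=N/O)/[C:5]([NH2:1])=[CH:3]/N`. A carbon-carbon bond forms, a carbon-carbon bond breaks, a carbon-carbon single bond becomes a double bond and a carbon-nitrogen double bond becomes a single bond: this pattern the step shares with the other members of its class, steps that start from one molecule, all from a public data set, all recomputed alike. The sorting looks at the changing bonds and at which of them share an atom, at nothing beyond in the molecule; the members hold up to 10 non-hydrogen atoms. The reactant is an open chain with no ring in it, and C3 stands at the middle of the chain, joined to both C4 and C5. C4 bears an amino group and a double bond to a nitrogen that carries a hydroxyl group; its remaining bond goes to C3. C3 is a saturated carbon with one hydrogen and an amino group. C5 has no hydrogen: it carries the formal negative charge and is double-bonded to N1, which has two hydrogens and the formal positive charge, so the two opposite charges sit on neighbouring atoms and the molecule is neutral overall. The carbon C4 shifts from C3 to C5: C4-C5 forms and C4-C3 breaks. C5-N1 drops to a single bond, and C5-C3 rises to a double bond. At the saddle point C3, C4 and C5 form a ring of three atoms, and N1 lies outside it. The product is an uncharged alkene in which C5 now bears C4 and N1 as an amino group, and C3 bears its hydrogen and amino group at the other end of the new double bond.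
On geometries from B3LYP-D3(BJ)/def2-SVP throughout: electronic energies in the gas phase, with barriers from the minimum at the reactant end of the path. From B3LYP/def2-SVP to B3LYP-D3(BJ)/def2-SVP this step's barrier goes from 23.6 kcal/mol to 23.8 kcal/mol: by +0.2 kcal/mol. Its class, 137 steps computed alike, has a median of +0.2 kcal/mol for that change, with eight of ten from -0.4 kcal/mol to +0.6 kcal/mol: this step lies inside that span. In the median the class hardly moves, by +0.2 kcal/mol: what matters is the allowance; for a next step computed alike expect the barrier at B3LYP-D3(BJ)/def2-SVP within 0.6 kcal/mol of its barrier at B3LYP/def2-SVP plus the class's median: in the class itself that held for eight of ten or more of the steps. Taken as it is, this step's barrier at B3LYP/def2-SVP misses the one at B3LYP-D3(BJ)/def2-SVP by 0.2 kcal/mol; once the median is added the distance is 0.0 kcal/mol (the sum: 23.8 kcal/mol): within the allowance. The 137 steps counted include this step.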